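A: Take `CO[C:4]1=[C:6](c2ccncc2)[CH2:1][N:7]=[N:2][CH2:5]1>>CO[C:4]([C:6](c1ccncc1)=[CH2:1])=[CH2:5].[N:7]#[N:2]`. Two bonds break: C1-N7 and C5-N2. No new bond joins two atoms that were unbonded; every other change is a change of order between atoms already bonded.

B: Which changes of order?

A: C1-C6 rises to a double bond, C4-C5 rises to a double bond, and C6-C4 drops to a single bond. N2-N7 rises to a triple bond.

B: Read the ring for me as drawn. How many atoms, and in what sequence?

A: Six atoms: C4, C6, C1, N7, N2, C5, and back to C4. That makes four carbons and two nitrogens. The ring holds two double bonds, C6-C4 between carbons and N2-N7 between nitrogens.

B: Where do the substituents stand?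

A: C4 bears the methoxy group and C6 bears the pyridyl group. C1 and C5 are the two methylene carbons, and each is bonded to one ring nitrogen.

B: Are the two methylene ends alike?

A: They differ. C1 is bonded to C6, the carbon with the pyridyl group, and C5 is bonded to C4, the carbon with the methoxy group.

B: What comes out of the ring?

A: The two nitrogens leave as dinitrogen, `N#N`. The four carbons remain as an open chain in the order C1, C6, C4, C5, which is the diene `C=C(OC)C(=C)c1ccncc1`. It has a methylene carbon at each terminus, and the methoxy group and the pyridyl group stay on the two inner carbons. Neither group has a bond among those that change.

B: So the four carbons stay bonded in a chain and the two nitrogens go.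

A: Each number in a solvent rests on single points at the gas-phase geometries, in electronic energy at B3LYP-D3(BJ)/def2-SVP, and is set against the gas phase; the barrier is counted from the minimum at the reactant end of the path; up to 0.5 kcal/mol counts as about the same.

B: The path links the ring with the diene and dinitrogen.

A: For this step the calculation finds a barrier of 9.5 kcal/mol in the gas phase.

B: For acetonitrile, the conductor-like model raises the barrier by 2.3 kcal/mol; SMD raises it by 3.2 kcal/mol.

A: For toluene, the conductor-like model raises the barrier by 1.3 kcal/mol; SMD raises it by 1.8 kcal/mol.

B: Of the two solvents in the conductor-like model, acetonitrile gives the higher barrier, by 1.0 kcal/mol.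

A: By charge is meant the IAO charge.

B: The labelled atoms are the methylene carbons C1 and C5, the ring carbons C4 and C6 that bear the two substituents, and the ring nitrogens N2 and N7; at them C1-N7 and C5-N2 break, C1-C6 and C4-C5 rise to double bonds, N2-N7 rises to a triple bond and C6-C4 drops to a single bond.

A: At the transition state the labelled atoms bear about as much charge, signs aside, as at the reactant end of the path. Of every 100 steps computed alike whose labelled atoms bear about as much charge, signs aside, at the transition state, acetonitrile in the conductor-like model lowers the barrier in 51, leaves it about the same in 33 and raises it in 16: this step is one of the 16 with the higher barrier; in SMD acetonitrile raises this step's barrier.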